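Student: The nitrile oxide can add to the bromoenone in two orientations; how do I tell the two paths apart, and how high is each barrier?

Tutor: Begin with the drawn structures. The first partner is `C[C:5]#[N+:4][O-:2]`. Its chain is carbon, nitrogen, oxygen: C5 carries a methyl group and is triply bonded to N4, N4 has a formal positive charge, and O2 has a formal negative charge. The two ends that can make new bonds are C5 and O2. The second partner is `O=C1CC[CH:7]=[C:3]1Br`, a five-membered ring ketone with one double bond in the ring, C3-C7. The two ends of that double bond are unlike. C3 carries the bromine atom and is attached directly to the carbonyl carbon. C7 carries a hydrogen atom and is attached to a methylene group of the ring.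

With two unlike ends on each partner, there are two ways to pair them. On path 2 the new bonds are C5-C3 and O2-C7, giving `C[C:5]1=[N:4][O:2][C@@H:7]2CCC(=O)[C@:3]12Br`; here the methyl-bearing carbon is joined to the bromine-bearing carbon. On path 1 the new bonds are C5-C7 and O2-C3, giving `C[C:5]1=[N:4][O:2][C@@:3]2(Br)C(=O)CC[C@@H:7]12`; here the oxygen is joined to the bromine-bearing carbon. In both products the bond C5-N4 drops to a double bond and the ring alkene bond drops to a single bond. In both paths the reacting atoms form a ring of five atoms at the transition state.

That leaves several open questions. How far along is each transition state? Do the two new bonds of a path advance equally? How is charge spread over the reacting carbons? How high is each barrier?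

A word on definitions before going on: bond orders are Wiberg bond orders in the IAO basis and charges are IAO charges, at B3LYP-D3(BJ)/def2-SVP. On the position along the path, the transition state is early in both paths. There is also common ground, for the two paths are about the same in the mean share of their change in bond order that the two forming bonds have made and the charge on O2, all at the transition state.

Now take the paths one at a time and ask about the two new bonds. The calculation finds that at the transition state of path 2, O2-C7 and C5-C3 are about equally far along. On the other orientation, C5-C7 is further along than O2-C3 at the transition state of path 1. A single index gathers this up: the synchronicity at the transition state of path 2, 0.93, is larger than that at the transition state of path 1, 0.64.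

Next, the charges on the alkene carbons. The optimised saddle point has -0.16 e on C3 at the transition state of path 2 and -0.05 e on C7. Turning to path 1, its saddle point has -0.13 e on C7 at the transition state of path 1 and -0.12 e on C3. For the nitrile oxide carbon, the charge on C5 at the transition state of path 2, 0.08 e, is more positive than that at the transition state of path 1, 0.04 e.

Now we are ready for energies, and the convention comes in here: barriers are counted from the separated molecules; unless something else is named they are given in electronic energy, in the gas phase, at ωB97M-V/def2-TZVP//B3LYP-D3(BJ)/def2-SVP. Computed on that footing, from path 2 to path 1 the barrier in electronic energy above the separated molecules at ωB97M-V/def2-TZVP//B3LYP-D3(BJ)/def2-SVP in the gas phase goes up by 5.0 kcal/mol, from 9.9 kcal/mol to 14.9 kcal/mol. As a verdict, path 2 is favoured over path 1, of the paths computed. At the level used for the geometries themselves, the barrier in electronic energy above the separated molecules at B3LYP-D3(BJ)/def2-SVP in the gas phase on path 1, 9.4 kcal/mol, is higher than that on path 2, 5.9 kcal/mol. Looking at the product side, the reaction energy in electronic energy between the separate, relaxed molecules of the two sides at ωB97M-V/def2-TZVP//B3LYP-D3(BJ)/def2-SVP in the gas phase on path 2, -45.2 kcal/mol, is lower than that on path 1, -43.2 kcal/mol.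

Which charge goes with the barrier in this pair?

In this pair the lower barrier in electronic energy above the separated molecules at ωB97M-V/def2-TZVP//B3LYP-D3(BJ)/def2-SVP in the gas phase goes with the more positive charge on C5 at the transition state.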